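`N=[CH2:6].C=[CH:5][N:1]([NH-:2])[CH:3]=[NH2+]`

Two bonds have to be made and two broken: N2-H6 and C6-C5 form, while H6-C6 and N1-C5 break. The two molecules are `[CH2:6]=N` and `C=[CH:5][N:1]([NH-:2])[CH:3]=[NH2+]`. In the second, N1 carries three groups: the vinyl carbon C5, the negatively charged N2, and C3, which bears the positively charged nitrogen. Reading the drawing as a bench chemist does, H6 leaves C6 for N2, and C5 with its methylene end leaves N1 for C6. C3-N1 rises to a double bond, and the double bond from C3 to the positively charged nitrogen drops to a single bond. Out come `[H]/N=[CH:6]\[CH:5]=C`, holding the new C6-C5 bond, and `N/[CH:3]=[N:1]\[NH2:2]`, with the former H6 on N2. Neither product has a formal charge.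

Anyone planning this step wants a figure for the climb to the saddle point. The saddle point and the minima on both sides were optimised at B3LYP-D3(BJ)/def2-SVP, and each other level is a single point on those structures. Two plain questions stand open. How high is the barrier at each level? And how many kilocalories separate the number at one level from the number at another?

Barriers are counted from the separated molecules; unless something else is named they are given in electronic energy, in the gas phase, at B3LYP-D3(BJ)/def2-SVP. Begin with the geometry's own level: at B3LYP-D3(BJ)/def2-SVP, in electronic energy, the D3(BJ) dispersion term lowers the barrier, counted from the separated molecules, by 4.8 kcal/mol. Now for the two remaining levels. Set against B3LYP-D3(BJ)/def2-SVP, M06-2X/def2-TZVP//B3LYP-D3(BJ)/def2-SVP raises the barrier, counted from the separated molecules, by 6.1 kcal/mol, both in electronic energy in the gas phase. Last in line, set against B3LYP-D3(BJ)/def2-SVP, ωB97M-V/def2-TZVP//B3LYP-D3(BJ)/def2-SVP raises the barrier, counted from the separated molecules, by 5.9 kcal/mol, both in electronic energy in the gas phase.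

Now the height of the saddle point itself. Keeping the structures of the saddle point and of the minima on both sides as B3LYP-D3(BJ)/def2-SVP gave them, the barrier in electronic energy above the separated molecules in the gas phase is 38.9 kcal/mol at B3LYP-D3(BJ)/def2-SVP, 43.7 kcal/mol at B3LYP/def2-SVP, 45.0 kcal/mol at M06-2X/def2-TZVP and 44.8 kcal/mol at ωB97M-V/def2-TZVP.

The other end of the step remains: the two products set against the two reactants. The level of the optimisation gives a reaction energy of -31.7 kcal/mol in electronic energy between the separate, relaxed molecules of the two sides at B3LYP-D3(BJ)/def2-SVP in the gas phase. Next in the same order stands a reaction energy of -32.7 kcal/mol in electronic energy between the separate, relaxed molecules of the two sides at B3LYP/def2-SVP//B3LYP-D3(BJ)/def2-SVP in the gas phase. Then comes a reaction energy of -33.3 kcal/mol in electronic energy between the separate, relaxed molecules of the two sides at M06-2X/def2-TZVP//B3LYP-D3(BJ)/def2-SVP in the gas phase. The list closes with a reaction energy of -34.5 kcal/mol in electronic energy between the separate, relaxed molecules of the two sides at ωB97M-V/def2-TZVP//B3LYP-D3(BJ)/def2-SVP in the gas phase.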